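`CC(=O)[N:9]=[S@@:6](c1cccc(C#N)c1)[CH2:8][CH:3]=[CH2:1]`

The bonds to be made and broken are C1-N9, which forms, and C8-S6, which breaks, in this reaction: `CC(=O)[N:9]=[S@@:6](c1cccc(C#N)c1)[CH2:8][CH:3]=[CH2:1]>>CC(=O)[N:9]([CH2:1][CH:3]=[CH2:8])[S:6]c1cccc(C#N)c1`.

As drawn, from left to right, this step is a [2,3] rearrangement of an allyl sulfilimine to an N-allyl sulfenamide.

What is the molecule on the left? It is `[CH2:1]=[CH:3][CH2:8][S@@:6](=[N:9]C(C)=O)c1cccc(C#N)c1`. Its sulfur, S6, carries three groups: an aryl ring with a cyano group meta to the sulfur, the nitrogen N9 through a double bond, and the allyl chain through C8. The drawing marks a fixed configuration at S6.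

What sits on the nitrogen at the start? N9 carries an acetyl group, and its only other partner is S6.

How is the allyl chain built? C8 is a methylene group bonded to S6, C3 is the central carbon with one hydrogen, and C1 is the terminal methylene end, joined to C3 by the double bond.

What is the molecule on the right? It is `[CH2:8]=[CH:3][CH2:1][N:9]([S:6]c1cccc(C#N)c1)C(C)=O`. Here N9 has three partners: the acetyl group, S6 and C1. S6 has two, N9 and the aryl ring, and its drawing bears no configuration mark.

What becomes of the bonds inside the chain? C1-C3 drops to a single bond and C3-C8 rises to a double bond. C8 is now the terminal methylene end, with C3 as its only carbon partner.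

What becomes of the link between the two heteroatoms? The sulfur-nitrogen bond is drawn double in the reactant and single in the product.

The geometries come from B3LYP-D3(BJ)/def2-SVP and stay the same at both levels; reaction energies are differences between the reactant and the product, each at its lowest located minimum; the comparison is of electronic energies in the gas phase. This step's reaction energy reads -30.4 kcal/mol at B3LYP-D3(BJ)/def2-SVP and -22.4 kcal/mol at B3LYP-D3(BJ)/def2-TZVP; the shift is +8.0 kcal/mol. Over 70 counted steps of this class, the median shift is +8.7 kcal/mol, with eight of ten between +7.9 kcal/mol and +9.6 kcal/mol; this step is among those counted and lies inside that span. Given a further step of the class, add 8.7 kcal/mol to its reaction energy at B3LYP-D3(BJ)/def2-SVP to estimate the one at B3LYP-D3(BJ)/def2-TZVP, with a margin of 0.9 kcal/mol (how far that span reaches from its median); the margin is on the shift between the two levels alone, not on how accurate either level is. On this step: -30.4 kcal/mol plus 8.7 kcal/mol gives -21.7 kcal/mol; at B3LYP-D3(BJ)/def2-TZVP the calculation gives -22.4 kcal/mol, a gap of 0.7 kcal/mol, inside the margin; if the 8.7 kcal/mol is left out, the gap comes to 8.0 kcal/mol.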